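On seeing the two structures, the forecaster thought of a single ring-closing addition in which both new bonds would appear at one saddle point. The molecules are `COc1ccc([C:7]#[N+:3][O-:1])cc1` and `C[C:5]1=[CH:9]C1`, and the product is `COc1ccc([C:7]2=[N:3][O:1][C@@:5]3(C)C[C@@H:9]23)cc1`. What can be read off the drawings? O1, N3 and C7 sit in a row in one molecule, with the methoxyphenyl group on C7. C5 and C9 share the double bond of a three-membered ring, and C5 carries the methyl group. In the product C7-C9 is a new bond and O1-C5 is a new bond, so a five-membered ring closes.

The forecaster reasoned that the double bond in the small ring would need only a slight deformation to reach the geometry of the saddle point. It reasoned that the change of C5 and C9 to saturated carbons should release a great deal of energy. The transition state was therefore expected to be early, with both contacts still long. The forecaster concluded that the barrier should be low, below that of an ordinary terminal alkene. It reasoned further that the carbon-carbon contact should be the tighter of the two, and that the methyl group on C5 would hold the oxygen back.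

What has to be known before any of this can be weighed? To begin with, the names: partner A is `COc1ccc([C:7]#[N+:3][O-:1])cc1`, which bears O1, N3 and C7, and partner B is `C[C:5]1=[CH:9]C1`, which bears C5 and C9. Then comes the geometry of the saddle point, and whether it is a true one. The optimised structure has a single imaginary frequency of 416i cm-1, and its reacting atoms form a ring of five atoms. How long is the carbon-carbon contact there? The calculation finds C7-C9 at 2.27 Å at the transition state, against C7-C9 at 1.49 Å at the product end of the path. The blind forecast of 2.20 Å for C7-C9 at the transition state was 0.07 Å too short, which counts as a hit. And the contact to oxygen? Here the saddle point shows O1-C5 at 2.44 Å, and the finished bond is O1-C5 at 1.42 Å at the product end of the path. On this second distance, the blind forecast of 2.45 Å for O1-C5 at the transition state was 0.01 Å too long, which counts as a hit.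

Lengths alone do not tell how much bonding is present, and a measure must be fixed for that: the bond orders are of Wiberg's kind, in the IAO basis, at B3LYP-D3(BJ)/def2-SVP. By this measure the structure carries a bond order of 0.24 for C7-C9 at the transition state and a bond order of 0.16 for O1-C5. What of the bonds that were multiple at the start? The computed values are a bond order of 2.10 for C7-N3 at the transition state, a bond order of 1.65 for C9-C5 and a bond order of 1.41 for N3-O1. How much of the whole change is that? On average the two forming bonds stand at 20% of their change in bond order. As for the course of the path, along the path the bonds change in one stage. Where the saddle point lies on it is the next question. The blind forecast that the transition state would be early holds: this is an early transition state.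

Now the energies, and a convention is needed for them: unless something else is named, an energy here is an enthalpy at ωB97M-V/def2-TZVP on geometries from B3LYP-D3(BJ)/def2-SVP in the gas phase, and a barrier is counted from the separated molecules. What does bending each molecule into its saddle-point form cost? In the calculation, the electronic distortion energy of partner A at B3LYP-D3(BJ)/def2-SVP in the gas phase, 13.7 kcal/mol, is larger than that of partner B, 4.5 kcal/mol. Set against these costs is an electronic interaction energy of -12.1 kcal/mol between the two distorted partners at the transition state at B3LYP-D3(BJ)/def2-SVP in the gas phase. From the same geometries comes a barrier in electronic energy above the separated molecules at B3LYP-D3(BJ)/def2-SVP in the gas phase that comes to 6.0 kcal/mol. What lies at the far end of the path? The closing of the ring is computed with a reaction energy of -71.8 kcal/mol in enthalpy between the separate, relaxed molecules of the two sides at ωB97M-V/def2-TZVP//B3LYP-D3(BJ)/def2-SVP in the gas phase. There remains the height of the climb in the kind of energy that was asked for. The answer is a barrier in enthalpy above the separated molecules at ωB97M-V/def2-TZVP//B3LYP-D3(BJ)/def2-SVP in the gas phase that comes to 10.3 kcal/mol. The blind forecast of 8.0 kcal/mol for the barrier in enthalpy above the separated molecules at ωB97M-V/def2-TZVP//B3LYP-D3(BJ)/def2-SVP in the gas phase was 2.3 kcal/mol too low.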